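`Cc1cc2[c:1]([cH:7]ccc2n1-c1nc(c2COCCc2n1)NCc1ccccc1)[NH:2][C:6](=[O:5])[C:3]#C`

Start with the rings. A phenyl ring hangs through a methylene and an amine nitrogen from a pyrimidine, and that pyrimidine is fused to a ring holding an ether oxygen. The pyrimidine carbon between its ring nitrogens bonds directly to the indole nitrogen, and the indole carries a methyl group on the carbon beside that nitrogen. On the benzene part of the indole sits C1, which bonds to the amide nitrogen N2. Here is the whole thing: `Cc1cc2[c:1]([cH:7]ccc2n1-c1nc(c2COCCc2n1)NCc1ccccc1)[NH:2][C:6](=[O:5])[C:3]#C`. N2 holds H2 and the carbonyl carbon C6, and C6 holds O5 and the alkynyl carbon C3. The moving part is C6-N2. The motion is a turn about the carbon-nitrogen bond of an N-aryl amide. Keep C7 in mind too, the ring carbon beside C1 that carries a hydrogen. The source of both energies and geometries is a neural network potential, OrbMol v2.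

The forecaster read the axis C6-N2 as a partial double bond at the outset, with the lone pair on N2 feeding the carbonyl at C6. It took the arrangement at the outset for the ordinary secondary amide, with C1 syn to O5, H2 syn to C3, and the aryl ring lying near the amide plane. A turn of the axis, it reasoned, would cut off that feeding and leave N2 pyramidal at the top. The indole ring competed for the lone pair and could keep some overlap with N2 at the top (the forecaster mistakenly credited this to the ring being electron rich, which in fact makes it a poorer acceptor of the lone pair), and both points pulled the barrier down. The alkynyl group worked the other way, drawing electrons away and making C6 hungrier for the lone pair, though it was too slim to cause any strain at the outset that the top could relieve. The pyrimidine and benzylamine parts lay too far off to count for much. On those grounds the forecaster settled on a barrier fit for a weakened amide and an axis stretched to about a single bond.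

Now the calculated path. Energies are gas-phase electronic energy, measured from the starting minimum. The path climbs over a barrier of 16.6 kcal/mol. The path started from one starting conformer. On the barrier the forecaster said 16.5 kcal/mol, which is 0.1 kcal/mol too low. The end lies at 0.1 kcal/mol against the start, which counts as level. The potential mimics ωB97M-V in def2-TZVPD.

Now the torsions, read around the axis. At the outset C1 stands on the side of O5, and at the finish H2 does. The torsion O5-C6-N2-H2 moves from about 170° at the outset to 56° at the top and to about 5° at the finish. At the outset the torsion O5-C6-N2-C1 is about 5°, at the top -65°, at the finish about -175°. At the top C1 and H2 straddle the carbonyl plane and lean toward O5.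

On to the bond lengths. C6-N2 is 1.36 Å at the outset, 1.44 Å at the top and 1.36 Å at the finish. The guess for the axis at the saddle point, 1.43 Å, lay 0.01 Å too short. Then the nitrogen. The sum of the three bond angles at N2 is 359° at the outset, about 330° at the top and 360° at the finish. The carbonyl carbon gets its own check. At the top C6-C3 comes to 1.45 Å; it is 1.47 Å at the outset and 1.46 Å at the finish. C6-O5 moves from 1.21 Å through 1.20 Å at the top to 1.21 Å. Last comes the aryl ring on N2. At the outset the departure from flat about N2-C1 is about 55°, at the top about 60°, at the finish about 65°. The aryl ring thus starts further from the amide plane than the forecaster expected. A turn about N2-C1 comes with the motion. Just one of the two paths over the top was computed.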